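The forecaster could see the two structures, the bonds that change, the level and the medium, and it could see no number from the calculation. Here is what it had in front of it: `[CH:2]#[N+:1][NH-:9].CCC(=O)[C:7](C)=[CH2:6]>>CCC(=O)[C@@:7]1(C)[CH:2]=[N:1][NH:9][CH2:6]1`. As drawn, from left to right, this step is a 1,3-dipolar cycloaddition of a nitrile imine to an alkene. Partner A is `[CH:2]#[N+:1][NH-:9]`, which bears N1, C2 and N9, and partner B is `[CH2:6]=[C:7](C)C(=O)CC`, which bears C6 and C7.

A synthetic chemist reads the drawing atom by atom. Partner A is a chain of three atoms: C2 carries one hydrogen, N1 sits in the middle with the formal plus charge, and N9 carries one hydrogen and the formal minus charge. Partner B is a ketone with an ethyl group on one side of the carbonyl. On the other side stands C7, which bears a methyl group and is doubly bonded to the methylene end C6. Two bonds form, C2-C7 and N9-C6, and a five-membered ring closes. C2-N1 drops to a double bond and C7-C6 drops to a single bond. C7 ends up as a carbon with four carbon neighbours.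

The forecaster reasoned that partner A would be a small, reactive molecule and would add readily to partner B. It thought the orientation as drawn would be the awkward one, with C2 having to reach the substituted carbon C7 and not the open carbon C6. From these two points the forecaster guessed a figure for the barrier above the complex of the two partners. For the transition state it expected two unequal partial bonds. The forecaster thought the groups on C7 would hold C2 off and stretch C2-C7 somewhat. It guessed C2-C7 to be the shorter contact and N9-C6 the longer one. The forecaster reasoned that the step should give off a great deal of energy, since two new single bonds would form at the cost of two pi bonds. The transition state should therefore sit on the early side of the path.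

Now to the optimised structures. The saddle point between the two ends of the path carries a single imaginary frequency of 385i cm-1, and along the path the bonds change in one stage. Take the new carbon-carbon bond. The optimised structure has C2-C7 measuring 2.42 Å at the transition state, set against C2-C7 measuring 1.53 Å at the product end of the path. On this contact, the blind forecast of 2.28 Å for C2-C7 at the transition state turned out 0.14 Å too short, which counts as a hit. On the nitrogen side the structure has N9-C6 measuring 2.24 Å, set against N9-C6 measuring 1.47 Å at the product end of the path. The blind forecast of 2.42 Å for N9-C6 at the transition state turned out 0.18 Å too long. The guess that C2-C7 would be the shorter of the two contacts did not hold.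

For the next question, by bond order is meant the Wiberg bond order in the IAO basis, by charge the IAO charge, at B3LYP-D3(BJ)/def2-SVP. How far have the bonds come at the saddle point? The two new contacts carry C2-C7 with a bond order of 0.21 at the transition state and N9-C6 with a bond order of 0.30. C2-C7 stands at 22% of its change in bond order, and N9-C6 stands at 30% of its change in bond order. The two forming bonds have made 26% of their change in bond order on average. The blind forecast that the transition state would be early holds: this is an early transition state.

Within the partners, the same structure keeps C2-N1 with a bond order of 2.16 at the transition state, C7-C6 with a bond order of 1.58 and N1-N9 with a bond order of 1.46. C2-C7 makes up 51% of the stretching of the two forming bonds in the imaginary mode, and N9-C6 makes up 49% of the stretching of the two forming bonds in the imaginary mode.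

What about charge? Partner A has given up 0.08 e of charge at the transition state, and partner B has taken up 0.08 e of charge at the transition state. Atom by atom, the carbon end of partner A starts with -0.27 e on C2 at the reactant end of the path and arrives with -0.13 e on C2 at the transition state. Its nitrogen end starts with -0.37 e on N9 at the reactant end of the path and arrives with -0.33 e on N9 at the transition state. The frontier orbitals of the free molecules offer two gaps to compare. The gap from the HOMO of partner A to the LUMO of partner B at B3LYP-D3(BJ)/def2-SVP, 5.0 eV, is smaller than the gap from the HOMO of partner B to the LUMO of partner A at B3LYP-D3(BJ)/def2-SVP, 6.1 eV.

For the energies, unless the sentence names something else, read every energy as electronic energy at ωB97M-V/def2-TZVP on geometries from B3LYP-D3(BJ)/def2-SVP in the gas phase and every barrier as measured from the complex of the two partners. Bending the two molecules into their saddle-point shapes comes at a price: the electronic distortion energy of partner A at B3LYP-D3(BJ)/def2-SVP in the gas phase, 11.4 kcal/mol, is larger than that of partner B, 5.7 kcal/mol. Set against that price stands an electronic interaction energy of -13.7 kcal/mol between the two distorted partners at the transition state at B3LYP-D3(BJ)/def2-SVP in the gas phase. Over the whole step the calculation gives a reaction energy of -58.2 kcal/mol at ωB97M-V/def2-TZVP//B3LYP-D3(BJ)/def2-SVP in the gas phase, in electronic energy, between the minima at the two ends of the path. The height of the climb is the number a chemist planning this step wants to see. The barrier in electronic energy above the complex of the two partners in the gas phase, always with the saddle point and the minima on both sides as optimised at B3LYP-D3(BJ)/def2-SVP, comes to 11.5 kcal/mol at B3LYP-D3(BJ)/def2-SVP, 14.1 kcal/mol at M06-2X/def2-TZVP, 10.4 kcal/mol at PBE0-D3(BJ)/def2-TZVP, 13.1 kcal/mol at ωB97X-D/6-311+G(d,p) and 12.8 kcal/mol at ωB97M-V/def2-TZVP. The blind forecast of 13.5 kcal/mol for the barrier in electronic energy above the complex of the two partners at ωB97M-V/def2-TZVP//B3LYP-D3(BJ)/def2-SVP in the gas phase turned out 0.7 kcal/mol too high, which counts as a hit.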